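Take this reaction, `O=[C:5]=[CH2:1].C[CH:9](C)[CH:3](O)[OH:8]>>O[CH:3]=[O:8].C[CH:9](C)[C:5](=O)[CH3:1]`, and list with me the bonds that have to be made and broken. The new bonds are H8-C1 and C9-C5. O8-H8 breaks, and C3-C9 breaks. What else changes? C3-O8 rises to a double bond, and C1-C5 drops to a single bond.

Now read the structures. In `[CH2:1]=[C:5]=O`, C1 is the methylene end and C5 carries the oxygen. In `C[CH:9](C)[CH:3](O)[OH:8]`, C3 carries two oxygens, one of them O8 with H8 on it, and C3 is also joined to C9, the carbon with two methyl groups. So H8 leaves O8 for C1, and C9 leaves C3 for C5. What remains around C3 is `[O:8]=[CH:3]O`. C5 ends up in the ketone `[CH3:1][C:5](=O)[CH:9](C)C`, bonded to C1, C9 and its oxygen, with C1 now a methyl group. All these bonds change in the same step, and at its saddle point the reacting atoms form a ring of six atoms: H8, C1, C5, C9, C3 and O8.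

That saddle point was found at B3LYP-D3(BJ)/def2-SVP in the gas phase, together with the minima on both sides. Every other level you meet today is a single point on those geometries. What is open? How high does this saddle point lie above the separated molecules, and how far does that number differ from one level to another?

Let us fix the convention. Barriers are counted from the separated molecules; unless something else is named they are given in electronic energy, in the gas phase, at B3LYP-D3(BJ)/def2-SVP. We begin with the shifts, and we take the two other levels one at a time. Set against B3LYP-D3(BJ)/def2-SVP, B3LYP/def2-SVP//B3LYP-D3(BJ)/def2-SVP raises the barrier, counted from the separated molecules, by 7.7 kcal/mol, both in electronic energy in the gas phase. And the remaining one? Set against B3LYP-D3(BJ)/def2-SVP, M06-2X/def2-TZVP//B3LYP-D3(BJ)/def2-SVP raises the barrier, counted from the separated molecules, by 11.0 kcal/mol, both in electronic energy in the gas phase.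

Only now come the barriers themselves. What does each level give? The barrier in electronic energy above the separated molecules in the gas phase, always with the saddle point and the minima on both sides as optimised at B3LYP-D3(BJ)/def2-SVP, comes to 54.5 kcal/mol at B3LYP-D3(BJ)/def2-SVP, 62.2 kcal/mol at B3LYP/def2-SVP and 65.5 kcal/mol at M06-2X/def2-TZVP.

Now leave the saddle point and look at the two ends of the step, with `C=C=O` and `CC(C)C(O)O` on one side, `O=CO` and `CC(=O)C(C)C` on the other. How far apart do they lie? The calculation has a reaction energy in electronic energy between the separate, relaxed molecules of the two sides at B3LYP-D3(BJ)/def2-SVP in the gas phase that comes to -28.7 kcal/mol. Next comes a reaction energy in electronic energy between the separate, relaxed molecules of the two sides at B3LYP/def2-SVP//B3LYP-D3(BJ)/def2-SVP in the gas phase that comes to -28.4 kcal/mol. Then comes a reaction energy in electronic energy between the separate, relaxed molecules of the two sides at M06-2X/def2-TZVP//B3LYP-D3(BJ)/def2-SVP in the gas phase that comes to -23.9 kcal/mol.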